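`CO[C:5]1=[C:8](C)[CH2:4][S:6](=O)(=O)[CH2:7]1>>CO[C:5]([C:8](C)=[CH2:4])=[CH2:7].O=[S:6]=O`

`CC(=O)[C:5]1=[C:8](C)[CH2:4][S:6](=O)(=O)[CH2:7]1>>CC(=O)[C:5]([C:8](C)=[CH2:4])=[CH2:7].O=[S:6]=O`

Read from left to right, both reactions drawn here are of one class: each is a cheletropic loss of sulfur dioxide from a 3-sulfolene to a diene.

The methoxy member and the acetyl member share one core. Each reactant is a five-membered ring of four carbon atoms and one sulfur atom, and the sulfur carries two oxo oxygens. Around the ring, S6 is bonded to the methylene carbons C4 and C7, C4 is bonded to C8, C7 is bonded to C5, and the ring's double bond joins C5 and C8. C8 bears a methyl group in both members. The bonds that break are C4-S6 and C7-S6, the two links between sulfur and carbon. In the same step, C4-C8 and C5-C7 each rise to a double bond, and C8-C5 drops to a single bond. The one group that is changed sits on C5: the methoxy member has an oxygen there that carries a methyl group, and the acetyl member has a carbonyl carbon that carries a methyl group. C5 is itself a reacting atom and is directly bonded to C7, which loses its bond to sulfur. The products are sulfur dioxide, the same in both, and an open-chain diene with methylene ends C4 and C7, keeping the methyl group on C8 and the changed group on C5.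

The energies at both levels rest on the geometries optimised at B3LYP-D3(BJ)/def2-SVP; the barriers are given in electronic energy, in the gas phase; the two barriers have the same kind of zero: the reactant at its lowest located minimum; two barriers that lie 1.0 kcal/mol or less apart count as too close to call. The methoxy member comes to a barrier of 17.9 kcal/mol at B3LYP-D3(BJ)/def2-SVP, the acetyl member to one of 21.1 kcal/mol, a gap of 3.2 kcal/mol with the methoxy member as the lower. At B3LYP-D3(BJ)/def2-TZVP the barrier is 23.3 kcal/mol for the methoxy member and 26.5 kcal/mol for the acetyl member, a gap of 3.2 kcal/mol with the methoxy member as the lower. Going from B3LYP-D3(BJ)/def2-SVP to B3LYP-D3(BJ)/def2-TZVP, the barrier of the methoxy member moves by +5.4 kcal/mol, that of the acetyl member by +5.4 kcal/mol: taken as the acetyl member's barrier less the methoxy member's, the gap is +3.2 kcal/mol before the change and after, the same to the tenth. Over 397 counted pairs, made of 293 reactions of this class, a single barrier moves by a median of 5.1 kcal/mol, the gap of a pair by a median of 0.5 kcal/mol, signs left aside; eight of ten gaps stay within 1.2 kcal/mol; the order that is called at B3LYP-D3(BJ)/def2-SVP, in 225 pairs, stands at B3LYP-D3(BJ)/def2-TZVP in 183, is turned round in none and is too close to call in 42; this pair is among those counted. Turning to a further pair of the class, the gap at B3LYP-D3(BJ)/def2-TZVP is estimated as the gap at B3LYP-D3(BJ)/def2-SVP, plus or minus 1.2 kcal/mol in eight cases of ten; a barrier by itself moves by 5.1 kcal/mol in the median, at least twice as far as a gap (0.5 kcal/mol); none of these numbers says how accurate either level is. For this pair the gap's move is 0.0 kcal/mol: within the 1.2 kcal/mol that covers eight cases of ten; the methoxy member has the lower barrier at B3LYP-D3(BJ)/def2-SVP and at B3LYP-D3(BJ)/def2-TZVP alike: the order holds.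

How often such an estimate holds was counted on some computed cases of the class; for further cases it may hold less often.

With the geometries unchanged, a better level, ωB97M-V/def2-TZVP, gives barriers of 31.4 kcal/mol for the methoxy member and 34.8 kcal/mol for the acetyl member.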